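`CC(C)(c1cccc(F)c1)[C:2]#[CH:6].C[S:3][OH:1]`

Three bonds have to change: C2-H1 and C6-S3 are to be made and O1-H1 is to be broken, in the reaction as drawn, `CC(C)(c1cccc(F)c1)[C:2]#[CH:6].C[S:3][OH:1]>>CC(C)(c1cccc(F)c1)/[CH:2]=[CH:6]/[S@@:3](C)=[O:1]`.

The step drawn here, read from left to right, is a syn addition of a sulfenic acid to an alkyne over five centres, giving the vinyl sulfoxide.

Two molecules stand on the left. The alkyne `[CH:6]#[C:2]C(C)(C)c1cccc(F)c1` ends in a carbon-carbon triple bond, C2-C6. C6 is the terminal carbon and carries one hydrogen. C2 carries no hydrogen; its other neighbour is a carbon with two methyl groups and a phenyl ring, and that ring has a fluorine meta to the point of attachment. The partner `C[S:3][OH:1]` is methanesulfenic acid: S3 holds a methyl group and O1, and O1 holds H1.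

One molecule stands on the right, `C[S@@:3](=[O:1])/[CH:6]=[CH:2]/C(C)(C)c1cccc(F)c1`, and it contains every atom of both partners. H1 passes from O1 to C2, where it sits beside the carbon with the two methyl groups. C6 now holds S3 through the new C6-S3 bond, along with its hydrogen. C2-C6 is drawn as a double bond on this side. Across that double bond, S3 and H1 are drawn on the same side, and the carbon with the two methyl groups stands opposite S3. O1 has no hydrogen in the product, and the sulfur-oxygen bond, single in the acid, is drawn double. S3 carries the methyl group, O1 and C6, and the drawing fixes one configuration at this sulfur.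

By reaction energy is meant the difference between the separate, relaxed molecules of the two sides; both levels are run on one set of geometries, from B3LYP-D3(BJ)/def2-SVP; the comparison is of electronic energies in the gas phase. This step's reaction energy is -19.6 kcal/mol at B3LYP/def2-SVP and -26.3 kcal/mol at B3LYP-D3(BJ)/def2-SVP; the shift is -6.7 kcal/mol. Among the 289 steps counted for this class, the shift has its median at -7.2 kcal/mol; -9.7 kcal/mol to -5.6 kcal/mol holds eight of ten; this step, one of those counted, lies inside that span. For a further step in this class, the class's rule gives that step's reaction energy at B3LYP-D3(BJ)/def2-SVP as the one at B3LYP/def2-SVP less 7.2 kcal/mol, give or take 2.5 kcal/mol (how far that span reaches from its median); the margin is on the shift between the two levels alone, not on how accurate either level is. Worked on this step, -19.6 kcal/mol less 7.2 kcal/mol makes -26.8 kcal/mol; the value computed at B3LYP-D3(BJ)/def2-SVP is -26.3 kcal/mol, a gap of 0.5 kcal/mol, inside the margin.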